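`CO[C:6]1=[C:4](F)[CH2:3][S:1](=O)(=O)[CH2:2]1>>CO[C:6]([C:4](F)=[CH2:3])=[CH2:2].O=[S:1]=O`

`CO[C:6]1=[C:4](C(C)(C)C)[CH2:3][S:1](=O)(=O)[CH2:2]1>>CO[C:6]([C:4](C(C)(C)C)=[CH2:3])=[CH2:2].O=[S:1]=O`

As drawn, from left to right, either reaction is a cheletropic loss of sulfur dioxide from a 3-sulfolene to a diene.

One swap separates the two structures: the group on C4 is a fluorine atom in the fluoro member and a tert-butyl group, attached through its quaternary carbon, in the tert-butyl member. Everything else is identical. Each reactant is a five-membered ring of S1, C2, C6, C4 and C3, with a double bond between C4 and C6. S1 carries two doubly bonded oxygens, C2 and C3 are methylene carbons bonded to S1, and C6 carries a methoxy group.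

Two bonds break in both members: C3-S1 and C2-S1. No new connection between atoms appears in the drawing; the bonding shifts within the four-carbon chain. C3-C4 rises to a double bond, C6-C2 rises to a double bond, and C4-C6 drops to a single bond. Note the position of the changed group: C4 holds neither breaking bond, but it is directly bonded to C3, whose bond to S1 breaks. The products are an open-chain diene, with the methoxy group on C6 and the member's own group on C4, and sulfur dioxide, which carries off S1 and its two oxygens.

No lower barrier is named where the two lie within 1.0 kcal/mol; for either member a barrier is the height above the reactant at its lowest located minimum; the geometries come from B3LYP-D3(BJ)/def2-SVP for both levels; the barriers are given in electronic energy, in the gas phase.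

At B3LYP/def2-SVP, the fluoro member has a barrier of 19.5 kcal/mol and the tert-butyl member one of 18.1 kcal/mol: the two lie 1.4 kcal/mol apart, and the tert-butyl member has the lower barrier.

At B3LYP-D3(BJ)/def2-SVP the barrier is 19.5 kcal/mol for the fluoro member and 17.6 kcal/mol for the tert-butyl member: the two lie 1.9 kcal/mol apart, and the tert-butyl member has the lower barrier.

With the change of level the fluoro member's barrier moves by 0.0 kcal/mol and the tert-butyl member's by -0.5 kcal/mol; taken as the tert-butyl member's barrier less the fluoro member's, the gap is -1.4 kcal/mol at B3LYP/def2-SVP and -1.9 kcal/mol at B3LYP-D3(BJ)/def2-SVP, a move of 0.5 kcal/mol.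

For the 438 pairs counted in this class, which 294 reactions make up, the sizes of the moves have these medians: 0.6 kcal/mol for a barrier, 0.5 kcal/mol for a gap; for eight of ten gaps the move is 1.1 kcal/mol or less; among the 287 pairs with a called gap at B3LYP/def2-SVP the order is the same at B3LYP-D3(BJ)/def2-SVP for 233, the other way round for none and too close to call for 54; the count takes in this pair too.

When a further pair of the class is taken up, the estimate of the gap at B3LYP-D3(BJ)/def2-SVP is the gap at B3LYP/def2-SVP, to within 1.1 kcal/mol in eight cases of ten; the barriers themselves move somewhat further: 0.6 kcal/mol in the median against 0.5 kcal/mol, less than twice as far; what is counted is what the change of level does to a pair's gap, not the error of either level.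

This pair's own move of the gap, 0.5 kcal/mol, lies within the 1.1 kcal/mol that covers eight cases of ten; the order of the two holds, with the tert-butyl member the lower at B3LYP/def2-SVP as at B3LYP-D3(BJ)/def2-SVP.

How often such an estimate holds was counted on some computed cases of the class; for further cases it may hold less often.

On the same geometries the more reliable ωB97M-V/def2-TZVP gives barriers of 32.4 kcal/mol for the fluoro member and 31.8 kcal/mol for the tert-butyl member. By those values the two barriers are too close to rank.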